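We begin with a ring. In the step `[H]/[N:9]=[C:5](\N)[CH2:7][CH2:4][CH:1](C)C>>N[C:5]([NH2:9])=[CH2:7].C[C:1](C)=[CH2:4]`, the reacting atoms at the saddle point form a ring of six atoms: C1, H1, N9, C5, C7 and C4, in that order around it.

Let us walk along the reactant on the board. C5 carries an amino group and a double bond to N9, and N9 bears one hydrogen. C7 and C4 are two methylene groups in a row. C1 carries two methyl groups and H1. On the product side the chain has come apart into two neutral molecules, `C=C(N)N` and `C=C(C)C`.

Now we read the changes off the drawings. C1-H1 breaks and N9-H1 forms, so H1 passes from carbon to nitrogen. C4-C7 breaks, and that is the cut through the chain. C1-C4 rises to a double bond, C5-C7 rises to a double bond, and C5-N9 drops to a single bond.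

The saddle point and the minima on both sides are optimised at B3LYP-D3(BJ)/def2-SVP. Every other level on our board is a single point on those geometries.

So what is open? How high does this ring stand above the reactant? What does the step cost from one end to the other? And how many kilocalories separate one level's barrier from another's, for this one saddle point?

We need a convention before we write any energy down. Barriers are counted from the minimum at the reactant end of the path; unless something else is named they are given in electronic energy, in the gas phase, at B3LYP-D3(BJ)/def2-SVP.

The calculation gives a barrier of 56.1 kcal/mol in electronic energy above the minimum at the reactant end of the path at B3LYP-D3(BJ)/def2-SVP in the gas phase. From end to end, the step comes with a reaction energy in electronic energy between the minima at the two ends of the path at B3LYP-D3(BJ)/def2-SVP in the gas phase that comes to 26.4 kcal/mol.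

Now we leave the basis set alone and take away the dispersion term, which brings us to B3LYP/def2-SVP. Here we write down a barrier of 56.9 kcal/mol in electronic energy above the minimum at the reactant end of the path at B3LYP/def2-SVP//B3LYP-D3(BJ)/def2-SVP in the gas phase. Beside it goes a reaction energy in electronic energy between the minima at the two ends of the path at B3LYP/def2-SVP//B3LYP-D3(BJ)/def2-SVP in the gas phase that comes to 24.0 kcal/mol. At B3LYP-D3(BJ)/def2-SVP, in electronic energy, the D3(BJ) dispersion term moves the barrier, counted from the minimum at the reactant end of the path, by 0.8 kcal/mol, which counts as about the same.

Next on the board is M06-2X/def2-TZVP, with a new functional and a new basis set at once. This single point yields a barrier of 61.9 kcal/mol in electronic energy above the minimum at the reactant end of the path at M06-2X/def2-TZVP//B3LYP-D3(BJ)/def2-SVP in the gas phase. For the whole step we note a reaction energy in electronic energy between the minima at the two ends of the path at M06-2X/def2-TZVP//B3LYP-D3(BJ)/def2-SVP in the gas phase that comes to 25.9 kcal/mol. Set against B3LYP-D3(BJ)/def2-SVP, M06-2X/def2-TZVP//B3LYP-D3(BJ)/def2-SVP raises the barrier, counted from the minimum at the reactant end of the path, by 5.8 kcal/mol, both in electronic energy in the gas phase.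

One level remains, again a single point on those same geometries. That single point yields a barrier of 63.4 kcal/mol in electronic energy above the minimum at the reactant end of the path at ωB97M-V/def2-TZVP//B3LYP-D3(BJ)/def2-SVP in the gas phase. For the whole step we note a reaction energy in electronic energy between the minima at the two ends of the path at ωB97M-V/def2-TZVP//B3LYP-D3(BJ)/def2-SVP in the gas phase that comes to 26.6 kcal/mol. Set against B3LYP-D3(BJ)/def2-SVP, ωB97M-V/def2-TZVP//B3LYP-D3(BJ)/def2-SVP raises the barrier, counted from the minimum at the reactant end of the path, by 7.3 kcal/mol, both in electronic energy in the gas phase.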